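You begin with the bonds in `CCOC(=O)C(=O)N(C[CH:8]=[CH2:5])c1c(=O)ccc(Cl)c[c:7]1>>CCOC(=O)C(=O)N1C[CH:8][CH2:5][c:7]2cc(Cl)ccc(=O)c21`: C5-C7 forms, and no bond breaks as drawn. What else changes? C5-C8 becomes single. The step is a closure of a six-membered ring by an aryl radical at an allyl group. Now read what sits around the reacting atoms. C7 is the radical carbon of the ring, and it is bonded to the ring carbon that carries the nitrogen. C5 is the terminal methylene of the allyl group, and C8 lies between C5 and the methylene on nitrogen. That nitrogen also carries a chain with two carbonyl groups and an ethyl ester at its tip. The ring of the reactant has seven members and bears a chlorine and a carbonyl oxygen. In the product as drawn, the unpaired electron sits on C8.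

So what do you ask next? How close do C5 and C7 come at the transition state, and how much has the double bond stretched there? For the double bond you read C5-C8 at 1.32 Å in the path's first minimum. At the saddle point you see C5-C7 at 2.34 Å at the saddle point alongside C5-C8 at 1.34 Å in the transition state. What do the two bonds look like in the product? You find C5-C7 at 1.52 Å at the path's end and C5-C8 at 1.49 Å at the product end of the path.

How high is the climb? For that question, the zero is the path's first minimum, in gas-phase free energy (low modes treated after Grimme, 298 K, 1 atm). The source of both energies and geometries is a neural network potential named OrbMol v2. The calculation gives this step a barrier that comes to 4.4 kcal/mol. And where does the step come out? In the calculation it closes with a -32.2 kcal/mol reaction energy from start to end of the path. One initial conformer underlies the barrier. The potential was trained to match ωB97M-V/def2-TZVPD.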